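Here is the step on the board: `c1cc(ccc1)CCC(=O)c1c(c(Cc2ccccc2O)c([c:8]c1OC)OC[CH:9]=[CH2:6])O>>c1(CCC(c2c(c(c3[c:8]([C@H:9](CO3)[CH2:6])c2OC)Cc2c(cccc2)O)O)=O)ccccc1`. We have one bond to form, C9-C8, and C6-C9 becomes a single bond; as drawn, no bond breaks. The step is an attack of an aryl radical on an allyl group that closes a five-membered ring.

Let us look around the reacting atoms. C8 is the ring carbon that carries the radical. One ring neighbour of C8 bears the methoxy group, and the other bears the ether oxygen of the allyl group. That oxygen is linked through a methylene to C9, and C6 is the terminal carbon of the alkene. In the product, C6 is a methylene carbon on C9 and carries the radical as drawn.

What do we want to know? How close are C9 and C8 at the transition state? How much has C6-C9 changed there? How high is the barrier, and where does the step finish?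

We begin with the reactant, where we note a C6-C9 length of 1.32 Å at the reactant end of the path. The transition state has C9-C8 measuring 2.27 Å in the transition state and a C6-C9 distance of 1.35 Å in the transition structure. In the product we find C9-C8 measuring 1.52 Å in the path's last minimum and a C6-C9 distance of 1.49 Å at the path's end.

Now we turn to the energies. For these, counting starts at the minimum on the reactant side, in gas-phase electronic energy. The origin of the energies and coordinates is a neural network potential, OrbMol v2. How high is the climb? The calculation gives this closure a 3.0 kcal/mol barrier. And where does the step finish? The computed step carries a -30.9 kcal/mol reaction energy, between the two end minima. The barrier comes from a single starting conformer. The potential was trained to match ωB97M-V with def2-TZVPD.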